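For a moment, you are the forecaster. What could it see? The two structures, the bonds that change, the level and the medium. What could it not see? Any number from the calculation. This is the step it was handed: `C/[C:8]([C:3](c1ccccc1)=[CH2:2])=[CH:7]/[CH3:5]>>C/[C:8](=[C:3](\c1ccccc1)[CH3:2])[CH:7]=[CH2:5]`.

The step drawn here, read from left to right, is a [1,5]-sigmatropic hydrogen shift.

Read the left-hand structure with me. C2 is a methylene end, double-bonded to C3. C3 carries the phenyl group and is joined to C8. C8 carries a methyl group and is double-bonded to C7, and C7 holds C5, a methyl carbon with H5 among its hydrogens. Now the right-hand structure. The former H5 sits on C2, so C2 is a methyl carbon there, and C5 has become a methylene end. The H5-C5 bond breaks and the H5-C2 bond forms. C5-C7 rises to a double bond, and so does C8-C3. C7-C8 drops to a single bond, and so does C3-C2.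

What would you make of this with no computer at hand? The forecaster reasoned that the chain would have to turn cisoid for H5 to reach C2. It thought the phenyl group on C3 and the methyl group on C8 would make that arrangement costly. It reasoned that the lowest reactant minimum would lie in a transoid or twisted geometry. A barrier counted from that minimum should hold this conformational cost on top of the shift's own intrinsic barrier.

And the transition state? The forecaster judged the reaction close to neutral, with a conjugated pair of double bonds on either side. The forecaster concluded that the transition state should be central. H5 would sit close to midway between C5 and C2. The forecaster expected H5-C5 to be slightly shorter than H5-C2, since the forming bond would land on a slightly more substituted carbon framework.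

Now the calculation. Here the level is ωB97M-V/def2-TZVP//B3LYP-D3(BJ)/def2-SVP in the gas phase, energies are told in electronic energy and a barrier is measured from the reactant at its lowest located minimum, save where something else is named. How high is the climb? The calculation arrives at a barrier that comes to 40.1 kcal/mol above the reactant at its lowest located minimum, in electronic energy at ωB97M-V/def2-TZVP//B3LYP-D3(BJ)/def2-SVP in the gas phase. The blind forecast of 36.0 kcal/mol for the barrier in electronic energy above the reactant at its lowest located minimum at ωB97M-V/def2-TZVP//B3LYP-D3(BJ)/def2-SVP in the gas phase came out 4.1 kcal/mol too low. Next comes a 1.0 kcal/mol reaction energy between the reactant and the product, each at its lowest located minimum, in electronic energy at ωB97M-V/def2-TZVP//B3LYP-D3(BJ)/def2-SVP in the gas phase.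

What links the two ends? The optimised saddle point has a single imaginary frequency of 1624i cm-1, and the path has a single stage. Of the stretching of the two forming and breaking bonds in the imaginary mode, H5-C2 makes up 52%.

Now the distances. The yardstick for the new bond is an H5-C2 distance of 1.10 Å at the product end of the path, and the saddle point has an H5-C2 distance of 1.42 Å at the transition state. The forecast of 1.44 Å for H5-C2 came out 0.02 Å too long, which counts as a hit. The bond that breaks begins with an H5-C5 distance of 1.10 Å at the reactant end of the path, and the saddle point has an H5-C5 distance of 1.43 Å at the transition state. The forecast of 1.42 Å for H5-C5 came out 0.01 Å too short, which counts as a hit. H5-C2 at the transition state, 1.42 Å, and H5-C5, 1.43 Å, are about the same.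

How far have the bonds come by then? You need a convention for that, and charges are IAO charges and bond orders are Wiberg bond orders in the IAO basis, at B3LYP-D3(BJ)/def2-SVP. The two bonds to H5 show a bond order of 0.47 for H5-C2 at the transition state and a bond order of 0.46 for H5-C5. The carbon chain has a bond order of 1.38 for C5-C7 and a bond order of 1.36 for C8-C3. Its other two bonds have a bond order of 1.46 for C7-C8 and a bond order of 1.35 for C3-C2.

What about the charges on the three atoms at the centre of the shift? The hydrogen carries 0.14 e on H5 at the reactant end of the path and 0.15 e on H5 at the transition state. The carbon it leaves has -0.39 e on C5 at the reactant end of the path and -0.35 e on C5 at the transition state. The carbon it reaches has -0.30 e on C2 at the reactant end of the path and -0.35 e on C2 at the transition state.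

Now put the bond orders on a scale. H5-C2 has covered 49% of the way to its product bond order, and H5-C5 has covered 52% of the way to its product bond order. The two forming and breaking bonds have made 51% of their change in bond order on average. At the transition state, H5-C5 and H5-C2 are about equally far along. The blind forecast that the transition state would be central holds: the saddle point is central.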